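In `FC(F)[C:4]#[N+:9][S-:7].C[C:1](C)=[CH:6]OC(F)(F)F>>C[C:1]1(C)[C:4](C(F)F)=[N:9][S:7][C@@H:6]1OC(F)(F)F`, the left-hand molecule ends in sulfur: S7 is terminal, N9 stands between S7 and C4, and C4 carries a difluoromethyl group. As drawn, N9 bears a formal positive charge and S7 a formal negative one. In the alkene, C1 carries two methyl groups, while C6 carries one hydrogen and a trifluoromethoxy group. As drawn, from left to right, this step is a 1,3-dipolar cycloaddition of a nitrile sulfide to an alkene. Two bonds form, C4-C1 and S7-C6, and C1-C6 drops to a single bond. C4-N9 is drawn triple on the left and double on the right. The product is a five-membered ring with sulfur and nitrogen side by side.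

Two questions are open at this point. How high is the saddle point between these structures? And how far does that figure differ from one level of theory to another? A third question concerns the saddle point itself: how far has each new bond come there? This discussion leaves that one open and stays with the energies.

The saddle point and the minima on both sides were optimised at B3LYP-D3(BJ)/def2-SVP, and two other levels, M06-2X/def2-TZVP and ωB97X-D/6-311+G(d,p), enter as single points on those structures. What follows is electronic energy at B3LYP-D3(BJ)/def2-SVP in the gas phase wherever nothing else is named, with each barrier counted from the separated molecules. Here the calculation arrives at a barrier of 3.8 kcal/mol in electronic energy above the separated molecules at B3LYP-D3(BJ)/def2-SVP in the gas phase. The step as a whole comes to a reaction energy of -50.3 kcal/mol in electronic energy between the separate, relaxed molecules of the two sides at B3LYP-D3(BJ)/def2-SVP in the gas phase.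

Now the single points, taken in the order just named. The first brings a barrier of 11.4 kcal/mol in electronic energy above the separated molecules at M06-2X/def2-TZVP//B3LYP-D3(BJ)/def2-SVP in the gas phase. For the step as a whole it brings a reaction energy of -52.7 kcal/mol in electronic energy between the separate, relaxed molecules of the two sides at M06-2X/def2-TZVP//B3LYP-D3(BJ)/def2-SVP in the gas phase. Going from B3LYP-D3(BJ)/def2-SVP to M06-2X/def2-TZVP//B3LYP-D3(BJ)/def2-SVP, in electronic energy in the gas phase, raises the barrier, counted from the separated molecules, by 7.6 kcal/mol. The second brings a barrier of 10.5 kcal/mol in electronic energy above the separated molecules at ωB97X-D/6-311+G(d,p)//B3LYP-D3(BJ)/def2-SVP in the gas phase. Its figure for the step as a whole is a reaction energy of -55.8 kcal/mol in electronic energy between the separate, relaxed molecules of the two sides at ωB97X-D/6-311+G(d,p)//B3LYP-D3(BJ)/def2-SVP in the gas phase. Finally, going from B3LYP-D3(BJ)/def2-SVP to ωB97X-D/6-311+G(d,p)//B3LYP-D3(BJ)/def2-SVP, in electronic energy in the gas phase, raises the barrier, counted from the separated molecules, by 6.8 kcal/mol.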